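`C[C@@H:8]1[CH2:4][C:2](c2c(F)c(F)c(F)c(F)c2F)=[N:7]1>>C/[CH:8]=[N:7]/[C:2](c1c(F)c(F)c(F)c(F)c1F)=[CH2:4]`

`C[C@@H:8]1[CH2:4][C:2](CC#N)=[N:7]1>>C/[CH:8]=[N:7]/[C:2](CC#N)=[CH2:4]`

The two reactions shown share their class: either one, taken from left to right as drawn, is a four-electron ring opening of a 1-azetine.

Start with what the two reactions share. In the pentafluorophenyl member and the cyanomethyl member alike, the left-hand side is a four-membered ring of three carbons and one nitrogen, with one carbon-nitrogen double bond in the ring and a methyl group on a ring carbon. The right-hand side of each is an open chain: a carbon bearing that methyl group, then the nitrogen, then a carbon bearing the varied group, then a terminal methylene.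

The ring runs from C2 to C4, on to C8, on to N7 and back to C2. In both members C4-C8 breaks, and that opens the ring. C2-N7 drops to a single bond. C4-C2 rises to a double bond, and N7-C8 rises to a double bond. C4 becomes the terminal methylene, and the stereocentre at C8 is gone.

The one group that changes stands on C2 on both sides of each reaction, directly on an atom whose bonds change. In the pentafluorophenyl member, a ring carbon of a benzene ring is bound to C2, and each of the other five ring carbons carries a fluorine. In the cyanomethyl member, a methylene carbon is bound to C2, and the cyano group sits on that methylene, with one carbon between C2 and the cyano group.

Neither the kind of energy nor the level changes: each number is an electronic reaction energy at B3LYP-D3(BJ)/def2-SVP; one definition serves both members: right-hand side less left-hand side, taken between the reactant and the product, each at its lowest located minimum; the same structures, those optimised in the gas phase, are used in both media; lower means further towards the negative; at 1.0 kcal/mol or less apart, two reaction energies are too close to call.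

In the gas phase the pentafluorophenyl member shows a reaction energy of -5.0 kcal/mol, the cyanomethyl member one of -7.5 kcal/mol: a difference of 2.5 kcal/mol, and the cyanomethyl member lies lower.

The pentafluorophenyl member's reaction energy in a conductor-like polarizable continuum model of toluene amounts to -4.6 kcal/mol, the cyanomethyl member's to -7.0 kcal/mol, so that the cyanomethyl member lies 2.4 kcal/mol lower.

The difference, the cyanomethyl member's reaction energy less the pentafluorophenyl member's, is what a formal exchange would cost or give: the cyanomethyl member's reaction forwards together with the pentafluorophenyl member's backwards.

Putting the conductor-like model of toluene in place of the gas phase shifts the pentafluorophenyl member's reaction energy by +0.4 kcal/mol and the cyanomethyl member's by +0.5 kcal/mol: the difference goes from -2.5 kcal/mol to -2.4 kcal/mol, a change of 0.1 kcal/mol.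

In this class, where 313 pairs of 264 reactions are counted, a pair's difference changes by a median of 0.2 kcal/mol, against 0.5 kcal/mol for a reaction energy alone, both as sizes; in eight pairs out of ten the change is 0.5 kcal/mol or less; a lower member can be named in the gas phase in 232 pairs: in the conductor-like model of toluene the same member is lower in 225, the other in none, and the call is too close in 7; this pair was itself counted.

Looking ahead to the next pair of this class, carry the difference in the gas phase over unchanged; eight times out of ten the difference in the conductor-like model of toluene lies within 0.5 kcal/mol of that; of the 232 ranked pairs the ranking survives in 225; for a single reaction energy the median shift is 0.5 kcal/mol, two times the difference's 0.2 kcal/mol or more; the accuracy of the continuum model is not what these counts test.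

For this pair the rule is off by 0.1 kcal/mol, a miss within the 0.5 kcal/mol that covers eight pairs in ten; the ranking is the same both times: the cyanomethyl member lies lower in the gas phase and in the conductor-like model of toluene.

How often such an estimate holds was counted on some computed cases of the class; for further cases it may hold less often.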